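At the reactant end of the path lie two molecules, the azimine `C/N=[N+](\C)[N-]C(=O)OC` and the alkyne `C#CSC`. With labels on the reacting atoms, the reaction as drawn is `COC(=O)[N-:1]/[N+:2](C)=[N:6]/C.CS[C:8]#[CH:5]>>COC(=O)[N:1]1[N:2](C)[N:6](C)[C:8](SC)=[CH:5]1`. As drawn, from left to right, this step is a 1,3-dipolar cycloaddition of an azimine to an alkyne.

The azimine is a chain of three nitrogen atoms. N1 carries the ester group and the formal negative charge. N2, in the middle, carries a methyl group and the formal positive charge. N6 carries the other methyl group and is joined to N2 by a double bond. The alkyne has a triple bond between C8 and C5; C8 carries the methylthio group and C5 carries a hydrogen. As drawn, two bonds form: N6-C8 and N1-C5. They join the ends of the chain to the ends of the triple bond, so a five-membered ring closes from N1, N2, N6, C8 and C5. On the right of the arrow N6-N2 drops to a single bond, C8-C5 is drawn as a double bond in the ring, and both formal charges are gone.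

Open are two matters: the height of the path, and the place of the transition state on it. By bond order is meant the Wiberg bond order in the IAO basis, by charge the IAO charge. Throughout, barriers are counted from the complex of the two partners; unless something else is named they are given in electronic energy, in the gas phase, at B3LYP-D3(BJ)/def2-SVP.

The atoms to look at are N6 and C8, and N1 and C5. 3% into the stretch of the path in which the bonds change, the electronic energy at B3LYP-D3(BJ)/def2-SVP in the gas phase stands at 9.1 kcal/mol above the complex of the two partners; N6-C8 is 2.68 Å long (bond order 0.05), N1-C5 is 2.56 Å long (0.07).

Where does the transition state lie? The transition state lies at 41% of the stretch of the path in which the bonds change. At that saddle point, what are the distances between N6 and C8 and between N1 and C5? 41% into the stretch of the path in which the bonds change, the electronic energy at B3LYP-D3(BJ)/def2-SVP in the gas phase stands at 15.6 kcal/mol above the complex of the two partners; N6-C8 is 2.26 Å long (bond order 0.28), N1-C5 is 2.11 Å long (0.33). How high is the transition state above the complex? The calculation gives a barrier of 15.6 kcal/mol in electronic energy above the complex of the two partners at B3LYP-D3(BJ)/def2-SVP in the gas phase. Beside it stands a barrier of 18.1 kcal/mol in electronic energy above the complex of the two partners at ωB97M-V/def2-TZVP//B3LYP-D3(BJ)/def2-SVP in the gas phase. How far have the two forming bonds come at the transition state? The two forming bonds have made 29% of their change in bond order at the transition state, on average: by that measure (under 40% early, over 60% late) it is early; where it lies on the way, in per cent of the stretch, is another measure. Along the path the bonds change in one stage.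

Past the transition state the atoms to look at are again N6, C8, N1 and C5. 100% into the stretch of the path in which the bonds change, the electronic energy at B3LYP-D3(BJ)/def2-SVP in the gas phase stands at 31.1 kcal/mol below the complex of the two partners; N6-C8 is 1.49 Å long (bond order 1.03), N1-C5 is 1.49 Å long (0.95). The point at 100% of that stretch is not the path's end: its energy stands 15.8 kcal/mol above the minimum at the product end of the path. The step has a reaction energy in electronic energy between the minima at the two ends of the path at B3LYP-D3(BJ)/def2-SVP in the gas phase that comes to -46.9 kcal/mol.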